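Exam question: what barrier and what transition state does the step `C[C-:9](C#N)[NH+:6]=[CH2:3].C[CH3:4]>>C[CH:9](C#N)[NH:6][CH2:3][CH2:4]C` have?

The forecaster thought of a dipole inserting into a saturated carbon-hydrogen bond. Partner A is `[CH2:3]=[NH+:6][C-:9](C)C#N`, which bears C3, N6 and C9, and partner B is `C[CH3:4]`, which bears C4 and H4. In partner A, C3 is the methylene end of a carbon-nitrogen double bond, N6 has a positive formal charge, and C9 has a negative formal charge and bears a methyl group and the cyano group. Partner B is ethane. The drawn change is plain: C9-H4 and C3-C4 form, C4-H4 breaks, and C3-N6 drops to a single bond, which leaves a secondary amine with the cyano group intact.

The forecaster judged C9 to be the nucleophilic end of the dipole and C3 the electrophilic end. The forecaster pictured C9 taking H4 while C4 bonded to C3. It reasoned that C4-H4 was strong and nonpolar, with no adjacent group to support C4. It argued that the cyano group would make C9 less eager to take a proton. It thought that C9 and C3 would have to span one carbon-hydrogen bond at once. The forecaster concluded that these costs would set the barrier, and it reasoned that counting from the complex would lower the figure somewhat, which is mistaken as a general rule: in electronic energy, binding in a complex, taken alone, adds to a barrier counted from it. The forecaster expected a central transition state, balanced between the two ends. It expected C4-H4 to be stretched there and C3-C4 to be still long.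

The height of the barrier comes next. Energies are given in electronic energy at ωB97M-V/def2-TZVP//B3LYP-D3(BJ)/def2-SVP in the gas phase, unless something else is named, and a barrier is counted from the complex of the two partners. In the calculation, on the geometries optimised at B3LYP-D3(BJ)/def2-SVP, the saddle point's and those of the minima on both sides, the barrier in electronic energy above the complex of the two partners in the gas phase comes to 43.8 kcal/mol at B3LYP-D3(BJ)/def2-SVP, 44.0 kcal/mol at M06-2X/def2-TZVP and 42.1 kcal/mol at ωB97M-V/def2-TZVP. The blind forecast of 38.0 kcal/mol for the barrier in electronic energy above the complex of the two partners at ωB97M-V/def2-TZVP//B3LYP-D3(BJ)/def2-SVP in the gas phase lies 4.1 kcal/mol under the calculated value. For the overall change, the calculation gives a reaction energy in electronic energy between the minima at the two ends of the path at ωB97M-V/def2-TZVP//B3LYP-D3(BJ)/def2-SVP in the gas phase that comes to -41.1 kcal/mol.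

Now the geometry. The optimised structures have a C3-C4 distance of 1.54 Å at the product end of the path and a C3-C4 distance of 2.31 Å at the transition state. The forecast of 2.15 Å for C3-C4 is 0.16 Å shorter than the calculated value. At the breaking bond, the path has a C4-H4 distance of 1.10 Å at the reactant end of the path and a C4-H4 distance of 1.41 Å at the transition state. On C4-H4, the forecast of 1.42 Å for C4-H4 is 0.01 Å longer than the calculated value and counts as a hit. For the hydrogen on its way to C9, the calculation has a C9-H4 distance of 1.43 Å and a C9-H4 distance of 1.11 Å at the product end of the path.

Electronic structure is the last question. For the numbers that follow, charges are IAO charges and bond orders are Wiberg bond orders in the IAO basis, at B3LYP-D3(BJ)/def2-SVP. The carbon that receives the new carbon-carbon bond carries a charge of -0.31 e on C3 at the reactant end of the path and a charge of -0.17 e on C3 at the transition state. Counted by partner, the calculation has a net charge of 0.01 e on partner A at the transition state and a net charge of -0.01 e on partner B at the transition state. In bond order, the optimised structure has C4-H4 with a bond order of 0.47 at the transition state and C3-N6 with a bond order of 1.35. The bond order of C9-H4 at the transition state, 0.44, and that of C3-C4, 0.40, are about the same. C9-H4 stands at 49% of its change in bond order at the transition state, C3-C4 stands at 40% of its change in bond order, and C4-H4 stands at 51% of its change in bond order. The three forming and breaking bonds have made 46% of their change in bond order on average, with a synchronicity of 0.93 at the transition state. As for the overall look of the saddle point, the blind forecast that the transition state would be central holds: the transition state is central.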